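`[BH3-:4][NH3+:1].COC/[N:9]=[CH:7]/c1ccccc1>>[BH2:4][NH2:1].COC[NH:9][CH2:7]c1ccccc1`

`[BH3-:4][NH3+:1].c1ccc(/[CH:7]=[N:9]/c2ncco2)cc1>>[BH2:4][NH2:1].c1ccc([CH2:7][NH:9]c2ncco2)cc1`

The pair shown is made of two reactions of a single class: from left to right as drawn, a transfer of two hydrogens from an amine borane to an imine each time.

In both reactions the left-hand side holds the same amine borane, in which B4 bears H4 and a formal negative charge and N1 bears H1 and a formal positive charge. Beside it stands an imine with a double bond C7-N9, and C7 carries a phenyl ring. The right-hand side of each reaction holds two molecules: an uncharged molecule of B4 and N1, each atom with two hydrogens, and an amine in which C7 bears the former H4 and N9 bears the former H1. The right-hand side has two bonds that the left-hand side lacks, H1-N9 and H4-C7. Two bonds of the left-hand side are gone, H1-N1 and B4-H4. C7-N9 drops to a single bond, and C7 becomes a methylene carbon between the phenyl ring and N9. The two members differ in one group, the substituent on N9. In the methoxymethyl member a methylene carbon is bonded to N9, and an oxygen on that carbon carries a methyl group. In the oxazol-2-yl member N9 is bonded to a carbon of a five-membered ring, and that carbon lies between the ring oxygen and the ring nitrogen. On each side the changed group sits directly on N9, an atom whose bonds change, and next to C7: on the left-hand side beside the double bond to C7, on the right-hand side beside H1 and the single bond to C7.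

The four numbers rest on the structures optimised at B3LYP-D3(BJ)/def2-SVP; for both members the reaction energy is taken between the separate, relaxed molecules of the two sides, right-hand side less left-hand side; a difference of 1.0 kcal/mol or less is too close to call; above that, the lower reaction energy is the more negative or less positive one; only the level changes; the reaction energies stay electronic and in the gas phase. Taken at M06-2X/def2-TZVP, the reaction energy is -28.4 kcal/mol in the methoxymethyl member's case and -29.9 kcal/mol in the oxazol-2-yl member's; the difference comes to 1.5 kcal/mol, and the lower value belongs to the oxazol-2-yl member. The methoxymethyl member has a reaction energy of -28.0 kcal/mol at ωB97M-V/def2-TZVP, the oxazol-2-yl member one of -29.8 kcal/mol; the two differ by 1.8 kcal/mol, with the oxazol-2-yl member the lower. Run the oxazol-2-yl member's reaction forwards and the methoxymethyl member's backwards, on paper: the energy of that exchange is the oxazol-2-yl member's reaction energy less the methoxymethyl member's. Putting ωB97M-V/def2-TZVP in place of M06-2X/def2-TZVP shifts the methoxymethyl member's reaction energy by +0.4 kcal/mol and the oxazol-2-yl member's by +0.1 kcal/mol; the difference between the two changes by 0.3 kcal/mol, from -1.5 kcal/mol to -1.8 kcal/mol. For 151 pairs from 125 reactions of the class, a reaction energy shifts by 1.3 kcal/mol in the median, a difference by 0.2 kcal/mol (sizes only); eight in ten differences change by 0.4 kcal/mol at most; a lower member is named at M06-2X/def2-TZVP in 80 pairs; at ωB97M-V/def2-TZVP that member stays lower in 71, gives way in none, and the call is too close in 9; that count includes this pair. Looking ahead to the next pair of this class, the difference at ωB97M-V/def2-TZVP can be put equal to the one at M06-2X/def2-TZVP, a rule that is off by 0.4 kcal/mol or less eight times out of ten; of the 80 ranked pairs the ranking survives in 71; for a single reaction energy the median shift is 1.3 kcal/mol, two times the difference's 0.2 kcal/mol or more; what is measured is the change of level, not the error of either level. The rule, applied to this pair, misses by 0.3 kcal/mol, within the 0.4 kcal/mol allowed; the ranking is the same both times: the oxazol-2-yl member lies lower at M06-2X/def2-TZVP and at ωB97M-V/def2-TZVP.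

How often such an estimate holds was counted on some computed cases of the class; for further cases it may hold less often.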